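A: Read the structure `CCC(=O)/[CH:6]=[CH:5]/[O:2][CH2:3][CH:9]=[CH2:4]` as drawn. O2 is an ether oxygen between the methylene C3 of an allyl group and the alkene carbon C5. The other alkene carbon, C6, bears a propanoyl group. C4 is the free methylene end of the allyl group.

B: Which bonds must change to reach `CCC(=O)[C@H:6]([CH2:4][CH:9]=[CH2:3])[CH:5]=[O:2]`?

A: C6-C4 forms and O2-C3 breaks. C5-O2 rises to a double bond, C3-C9 rises to a double bond, C6-C5 drops to a single bond, and C9-C4 drops to a single bond. The reacting atoms form a ring of six atoms at the transition state, a chair, with the propanoyl carbonyl group s-cis to the reacting C6-C5 double bond.

B: What would one say about the energies from the structures alone?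

A: The forecaster reasoned that the propanoyl group on C6 is conjugated with the enol ether and stabilises the reactant. It reasoned that this conjugation would be lost in the product, so the driving force should shrink against an ether without that group. The forecaster thought that the acyl group could take up developing charge at the transition state, so the barrier should come out somewhat below that of the unsubstituted ether.

B: Then we need a convention for the energies.

A: Here it is: unless something else is named, an energy here is an electronic energy at ωB97M-V/def2-TZVP on geometries from B3LYP-D3(BJ)/def2-SVP in the gas phase, and a barrier is counted from the reactant at its lowest located minimum. For the saddle point the calculation finds a barrier of 35.0 kcal/mol in electronic energy above the reactant at its lowest located minimum at ωB97M-V/def2-TZVP//B3LYP-D3(BJ)/def2-SVP in the gas phase.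

B: And against the estimate?

A: The blind forecast of 26.0 kcal/mol for the barrier in electronic energy above the reactant at its lowest located minimum at ωB97M-V/def2-TZVP//B3LYP-D3(BJ)/def2-SVP in the gas phase was 9.0 kcal/mol too low. On the energy of reaction, the blind forecast of -14.0 kcal/mol for the reaction energy in electronic energy between the separate, relaxed molecules of the two sides at ωB97M-V/def2-TZVP//B3LYP-D3(BJ)/def2-SVP in the gas phase was 1.7 kcal/mol too low, which counts as a hit.

B: Now the kinds of energy, starting with zero-point energy.

A: Zero-point energy is the vibrational energy that a molecule keeps even in its lowest vibrational state. Going from electronic energy to electronic energy with zero-point energy at B3LYP-D3(BJ)/def2-SVP in the gas phase lowers the barrier, counted from the reactant at its lowest located minimum, by 1.3 kcal/mol. Next, going from electronic energy to enthalpy at B3LYP-D3(BJ)/def2-SVP in the gas phase lowers the barrier, counted from the reactant at its lowest located minimum, by 1.7 kcal/mol.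

B: And the free energy?

A: The harmonic treatment yields a barrier of 34.5 kcal/mol in free energy (harmonic, 1 atm) above the reactant at its lowest located minimum at ωB97M-V/def2-TZVP//B3LYP-D3(BJ)/def2-SVP in the gas phase. With the low modes handled separately one obtains a barrier of 34.3 kcal/mol in free energy (low modes after Grimme, 1 atm) above the reactant at its lowest located minimum at ωB97M-V/def2-TZVP//B3LYP-D3(BJ)/def2-SVP in the gas phase. At the other standard state the same treatment has a barrier of 34.3 kcal/mol in free energy (low modes after Grimme, 1 M) above the reactant at its lowest located minimum at ωB97M-V/def2-TZVP//B3LYP-D3(BJ)/def2-SVP in the gas phase.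

B: What do other levels say on the same geometries?

A: Side by side, the barrier in electronic energy above the reactant at its lowest located minimum in the gas phase, always with the saddle point and the minima on both sides as optimised at B3LYP-D3(BJ)/def2-SVP, comes to 30.7 kcal/mol at B3LYP-D3(BJ)/def2-SVP, 36.3 kcal/mol at M06-2X/6-31G(d), 34.0 kcal/mol at PBE0-D3(BJ)/def2-SVP, 33.9 kcal/mol at ωB97X-D/6-311+G(d,p) and 35.0 kcal/mol at ωB97M-V/def2-TZVP.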